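Look at the groups on the reacting atoms in this step as drawn: `[H]/N=[CH:9]/[CH:8](C)/[C:2](N)=[N:6]/C>>[H]/N=[CH:9]/[N:6](C)/[C:2](N)=[CH:8]/C`. The steps of its class are taken from two public data sets and computed anew: those in which the same pattern of bonds between the same elements forms, breaks and changes in order. Take the reactant atom by atom along its chain. What do you find at C9? It is a carbon bearing one hydrogen, doubly bonded to an imine nitrogen that carries a hydrogen of its own, and singly bonded to C8. And C8? It is a saturated carbon bearing one hydrogen and a methyl group, and it links C9 to C2. C2 bears an amino group and stands in a double bond to N6, which makes it the carbon of an amidine unit. N6 carries a methyl group. Neither molecule holds a ring as drawn. Where are the two ends that will meet? C9 sits on C8, N6 sits on C2, and the reactant has no bond between C9 and N6.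

What changes, then? N6-C9 forms and C9-C8 breaks, so C9 trades a carbon partner for a nitrogen partner. In the same step, C2-C8 rises to a double bond and N6-C2 drops to a single bond. How many atoms make up the reacting core? Four: at the saddle point, C2, N6, C8 and C9 form a ring of four atoms. Does any hydrogen change its place? No, each one stays on the atom that holds it in the reactant. In the product, N6 bears three carbons, namely C9, C2 and its methyl group, while C8 bears one hydrogen and its methyl group and is doubly bonded to C2, which now carries two nitrogens. Both barriers are electronic energies in the gas phase, counted from the minimum at the reactant end of the path, on geometries from B3LYP-D3(BJ)/def2-SVP. Between M06-2X/def2-TZVP and ωB97M-V/def2-TZVP this step's barrier moves by +0.1 kcal/mol: from 51.4 kcal/mol to 51.5 kcal/mol. Of its class 282 steps are computed alike: for them that move has a median of -0.1 kcal/mol, and eight of ten lie between -0.8 kcal/mol and +1.0 kcal/mol: this step lies inside that span. Between M06-2X/def2-TZVP and ωB97M-V/def2-TZVP the class's median move is small, -0.1 kcal/mol: on a next step of this class computed alike it is the allowance that counts: 1.1 kcal/mol around the barrier at M06-2X/def2-TZVP with the median added, as in eight of ten or more of these steps. For this step the sum is 51.3 kcal/mol and the barrier at ωB97M-V/def2-TZVP 51.5 kcal/mol: 0.2 kcal/mol apart, within the allowance; without the median added the miss is 0.1 kcal/mol; this step is itself among the 282 steps counted.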